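Which bonds form and break in this cobalt complex? `[CoH:6]<-1(<-[C-]#[O+])(<-[CH:3](CSc2nnc(s2)-c2n(C)nc(c2Cl)CC)=[CH2:4]1)(<-[C-:1]#[O+])<-[C-:5]#[O+]>>[Co:6]([CH2:4][CH2:3]CSc1nnc(s1)-c1c(Cl)c(nn1C)CC)(<-[C-]#[O+])(<-[C-:5]#[O+])<-[C-:1]#[O+]`. C3-H6 forms, and Co6-H6 and Co6-C3 pass into an agostic contact. What happens here is a hydride shift from cobalt to the inner carbon of a bound alkene. What sits on the metal? At the start Co6 holds three carbon monoxide ligands. Two of these carry labels, C1 and C5, and the third carries none. Co6 also holds H6 and, side on, the alkene C3-C4. C4 is the terminal carbon of that alkene, and C3 carries the side chain, which runs through a thioether to a thiadiazole ring bearing a pyrazole ring with chlorine, methyl and ethyl groups. Now look at how the ligands are placed. The alkene starts lined up with the bond from Co6 to H6, and at the start C1 stands opposite H6 on Co6, and at the end it stands beside H6. Both energies and geometries were computed with OrbMol v2, which is a neural network potential; OrbMol v2 aims to copy ωB97M-V/def2-TZVPD, and a small network taught at that level on like steps corrected geometries and energies alike. All three points were computed as singlets. Keep an eye on the end of the step as well, where C4 is the alkyl carbon on Co6 and C3 carries the former H6. At the end H6 and C3 are held by Co6 in an agostic contact, which the drawing leaves out.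

The forecaster had the structures, the type of step, the method and a remark on the start, but no number. The forecaster judged that the carbon monoxide ligands drew electron density from the metal, leaving H6 weakly held and, it mistakenly thought, hydridic (such a pull in fact makes a metal hydride less hydridic and more acidic), and that C1 loosened the bond from Co6 to H6 further. It reasoned that the alkene needed little reorganisation in its starting position, and it expected a small barrier. It expected H6 to reach C3 while C4 stayed on the metal as a primary alkyl, and it judged the heteroaromatic rings too far away to matter at the saddle point. It weighed the lost side-on donation and the unsaturated metal against a strong carbon-hydrogen bond, a metal-alkyl bond and the relief offered by an agostic contact, and it expected a moderately downhill step. From a low barrier and a downhill step it inferred an early saddle point, with the bond from Co6 to H6 stretched only slightly and the hydrogen bridging cobalt and carbon at a long distance from C3.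

What does the step cost? The measure is gas-phase electronic energy, from the first minimum. The calculation yields a climb of 2.8 kcal/mol to the saddle point. A single starting conformer underlies the barrier. The guess of 6.0 kcal/mol for the barrier turned out 3.2 kcal/mol too high. And where does the step end? The second minimum sits 4.9 kcal/mol below the first, and the complex then faces a return barrier of 7.7 kcal/mol. The forecast of -9.0 kcal/mol for the end minus the start turned out 4.1 kcal/mol too low. How firmly can you hold these energies? One barrier of the step, forward or back, is near the method's error. Zero-point energy is left out of the electronic energies, and a hydrogen moves in this step.

Now turn to the geometry, and begin with the new bond. C3-H6 moves from 1.61 Å at the saddle to 1.17 Å after the step. On C3-H6 in the transition state the forecaster named 1.70 Å, which is 0.09 Å too long. Next comes the bond that H6 leaves. Before the step Co6-H6 is 1.48 Å, at the saddle point 1.50 Å, after the step 1.75 Å. For Co6-H6 at the saddle point the forecast came to 1.54 Å, 0.04 Å too long. Follow the contact between the metal and the inner carbon too. Co6-C3 is 2.14 Å at the saddle, against 2.22 Å before the step and 2.23 Å after the step. What happens to the alkene itself? C3-C4 reads 1.40 Å in the transition state, against 1.36 Å before the step and 1.50 Å after the step, and at the saddle point Co6-C4 is 2.07 Å, after the step 1.96 Å. What shape does the moving hydrogen trace at the saddle point? The angle Co6-H6-C3 measures 87° in the transition state, and the angle C4-Co6-H6 is 88° in the transition state. Take C5 as your check on the carbonyl ligands. At the saddle point Co6-C5 stands at 1.80 Å; it is 1.78 Å before the step and 1.79 Å after the step.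

What about other paths for this complex? One arrangement of the ligands was computed, and no other reactive group of the molecule was tested. The other steps of the cycle were not computed. Which carbon ends on cobalt was set by the drawing and not found by the calculation.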